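Let us start where the forecaster started, with nothing on the board but the two drawn molecules. The forecaster saw an addition in which a carbon of the amine-bearing alkene would attack the carbon of the imine. It expected the hydrogen on the amine nitrogen to move across to the imine nitrogen in the same event. The forecaster reasoned that the amine nitrogen would push electron density toward the attacking carbon. It thought that this nitrogen should turn its hydrogen acidic as the new carbon-carbon bond grew, while the imine nitrogen should turn basic. The forecaster concluded that the hydrogen would still be closer to its old nitrogen than to the new one at the saddle point. On the energy side, the forecaster judged the imine to be only a moderate electrophile, and it assumed that the complex of the two molecules would already be stabilised by a contact between the amine hydrogen and the imine nitrogen. With both the carbon-carbon bond and the hydrogen transfer partway along, the forecaster expected a transition state lying centrally between complex and product.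

Now we name things properly before we go on: partner A is `C/[CH:9]=[C:1](\C)[NH2:2]`, which bears C1, N2, H2 and C9, and partner B is `[H]/[N:8]=[CH:3]\C`, which bears C3 and N8. The whole step, with labels, is `[H]/[N:8]=[CH:3]\C.C/[CH:9]=[C:1](\C)[NH2:2]>>[H]/[N:2]=[C:1](\C)[CH:9](C)[CH:3](C)[NH2:8]`. From the drawing we read what has to happen. C9-C3 forms, H2-N8 forms, and N2-H2 breaks. C1-C9 drops to a single bond, C1-N2 rises to a double bond, and C3-N8 drops to a single bond. The reacting atoms form a ring of six atoms at the transition state, running through C9, C1, N2, H2, N8 and C3.

We begin with the geometry, and with the hydrogen in flight. At the start we have N2-H2 at 1.02 Å at the reactant end of the path. The optimised saddle point has N2-H2 at 1.24 Å at the transition state. The forecast of 1.15 Å for N2-H2 was 0.09 Å too short, which counts as a hit. On the receiving side of the same hydrogen we find H2-N8 at 1.34 Å. For that contact, the forecast of 1.40 Å for H2-N8 was 0.06 Å too long, which counts as a hit. The carbon-carbon contact in the same structure shows C9-C3 at 2.17 Å, and its end value is C9-C3 at 1.57 Å at the product end of the path.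

How much bonding stands behind these lengths? A word on definitions: bond orders are Wiberg bond orders in the IAO basis and charges are IAO charges, at B3LYP-D3(BJ)/def2-SVP. In these terms the bond order of C9-C3 at the transition state, 0.40, and that of H2-N8, 0.41, are about the same. The departing bond appears as N2-H2 with a bond order of 0.50 at the transition state. The three bonds of the skeleton that only shift their order come out as C1-C9 with a bond order of 1.36, C1-N2 with a bond order of 1.43 and C3-N8 with a bond order of 1.47. Measured against the product values, the three forming and breaking bonds have made 42% of their change in bond order on average. As to where the saddle point lies on the path, the blind forecast that the transition state would be central holds: the transition state is central.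

We can also ask what each molecule pays to reach this shape, and for that we need an energy convention: energies are given in electronic energy at M06-2X/def2-TZVP//B3LYP-D3(BJ)/def2-SVP in the gas phase, unless something else is named, and a barrier is counted from the complex of the two partners. Pulling the saddle point apart into its two bent fragments, the electronic distortion energy of partner A at B3LYP-D3(BJ)/def2-SVP in the gas phase, 32.0 kcal/mol, is larger than that of partner B, 10.8 kcal/mol. Against that cost stands an electronic interaction energy of -31.5 kcal/mol between the two distorted partners at the transition state at B3LYP-D3(BJ)/def2-SVP in the gas phase. Electron flow between the fragments is also available: partner A has given up 0.09 e of charge at the transition state.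

That leaves the height of the climb and where the path ends. The far end of the path lies at a reaction energy of -17.0 kcal/mol in electronic energy between the minima at the two ends of the path at M06-2X/def2-TZVP//B3LYP-D3(BJ)/def2-SVP in the gas phase. For the climb itself, the calculation gives a barrier of 23.9 kcal/mol in electronic energy above the complex of the two partners at M06-2X/def2-TZVP//B3LYP-D3(BJ)/def2-SVP in the gas phase. Set against this number, the blind forecast of 19.0 kcal/mol for the barrier in electronic energy above the complex of the two partners at M06-2X/def2-TZVP//B3LYP-D3(BJ)/def2-SVP in the gas phase was 4.9 kcal/mol too low.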